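In the reactant `O=C/[CH:4]=[C:2](/[C:8](=O)O)[NH2:5]` the carbon C2 carries two groups, the amino nitrogen N5 and the carboxylic acid carbon C8, and it is joined by a double bond to C4. C4 bears one hydrogen and the aldehyde group. In the product `O=C[CH:4]([C:8](=O)O)[C-:2]=[NH2+:5]` the acid group stands on C4, which has become a saturated carbon between the aldehyde and the acid, while C2 is drawn with a negative formal charge and N5 with a positive one. Reading one structure against the other gives the changes. C8-C4 forms. C8-C2 breaks. C2-C4 drops to a single bond and C2-N5 rises to a double bond. The acid carbon thus moves from one carbon to its neighbour, and at the transition state the reacting atoms C2, C4 and C8 close a ring of three atoms.

From the structures alone, the forecaster reasoned that the migrating carbon has no lone pair and, mistakenly, that it has no empty orbital of its own to ease the bridging, when in fact it has the empty π* orbital of its carbonyl group. On the forecaster's premise, the migrating carbon would have to pass through a bridging arrangement with partial bonds to both carbons. The forecaster argued that breaking and making would belong to the same motion, so that the two bonds should change together. It expected a single stage without a resting place on the way. The forecaster judged the charge-separated product to be much less stable than the conjugated reactant, and it therefore expected a late transition state. The barrier was expected to lie above that of ordinary shifts, since the forecaster thought that creating separated charges would be costly.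

Following the path needs two conventions. For the energies, barriers are counted from the minimum at the reactant end of the path; unless something else is named they are given in electronic energy, in the gas phase, at B3LYP-D3(BJ)/def2-SVP. For the bonds, the bond orders are of Wiberg's kind, in the IAO basis.

The place to look on the way up is the acid carbon and its distances to the two carbons between which it moves: 27% into the stretch of the path in which the bonds change, the electronic energy at B3LYP-D3(BJ)/def2-SVP in the gas phase stands at 55.9 kcal/mol above the minimum at the reactant end of the path; C8-C4 is 1.99 Å long (bond order 0.19), C8-C2 is 1.58 Å long (0.88). The top of the path comes next, and the calculation finds there a 75.1 kcal/mol barrier in electronic energy above the minimum at the reactant end of the path at B3LYP-D3(BJ)/def2-SVP in the gas phase. A single-point energy on the same geometry yields a 72.4 kcal/mol barrier in electronic energy above the minimum at the reactant end of the path at ωB97M-V/def2-TZVP//B3LYP-D3(BJ)/def2-SVP in the gas phase. On the height of the climb, the blind forecast of 52.0 kcal/mol for the barrier in electronic energy above the minimum at the reactant end of the path at B3LYP-D3(BJ)/def2-SVP in the gas phase came out 23.1 kcal/mol too low.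

Where along the bond changes does this top lie? The transition state lies at 62% of the stretch of the path in which the bonds change. The blind forecast that the transition state would be late does not hold: judged by how far the bond changes have come, the transition state is central.

How do the two bonds to C8 stand relative to each other? C8-C4 is half changed at 52% of the stretch of the path in which the bonds change, and C8-C2 is half changed at 63% of that stretch. As for the sequence, the blind forecast that the two bonds would change together along the path is one that the numbers lean against: they put C8-C4 ahead of C8-C2, though not by enough on every measure for a firm call. Regarding the shape of the path, the forecast that the path would run in one stage holds: along the path the bonds change in one stage.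

What remains is the product end, where the same two distances from C8 and the energy are to be read once again: 100% into the stretch of the path in which the bonds change, the electronic energy at B3LYP-D3(BJ)/def2-SVP in the gas phase stands at 61.4 kcal/mol above the minimum at the reactant end of the path; C8-C4 is 1.55 Å long (bond order 0.88), C8-C2 is 2.16 Å long (0.08).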